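In `[N-:6]=[N+:9]=[O:4].c1cc(C[C:1]#[CH:5])co1>>c1cc(C[c:1]2[o:4][n:9][n:6][cH:5]2)co1`, the bonds to be made are O4-C1 and N6-C5.

As drawn, from left to right, this step is a 1,3-dipolar cycloaddition of nitrous oxide to an alkyne.

What does each molecule bring to these bonds? One is nitrous oxide, a chain of three atoms. O4 is double-bonded to N9, which carries the formal positive charge, and N9 is double-bonded to N6, which carries the formal negative charge. O4 and N6 are the two ends of the chain, and each of them takes up one new bond.

What stands at the other ends of those bonds? The other molecule is a terminal alkyne, with a triple bond between C1 and C5. C5, the end that takes N6, bears one hydrogen. C1, the end that takes O4, bears a methylene group, which links it to a beta carbon of a furan ring.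

What becomes of the bonds already there? Nothing is drawn as breaking. O4-N9 and N9-N6, double in nitrous oxide, and C1-C5, triple in the alkyne, stand in the product as bonds of a new five-membered oxadiazole ring, whose atoms run O4, N9, N6, C5, C1.

One level serves throughout, B3LYP-D3(BJ)/def2-SVP, and the energies are electronic; every barrier is taken from the separated molecules; nothing was optimised in a solvent model: the gas-phase geometries are kept, and the energy in such a model is computed on them as they are.

For this step the calculation gives a barrier of 22.1 kcal/mol in the gas phase and of 24.0 kcal/mol in a conductor-like polarizable continuum model of acetonitrile, and the shift is +1.9 kcal/mol.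

Across the 99 steps counted in this class, the shifts centre on a median of +1.7 kcal/mol, with eight of ten inside +1.3 kcal/mol to +2.3 kcal/mol; this step is one of the counted; it lies within that span.

For a further step that belongs to this class, add 1.7 kcal/mol to the value in the gas phase, and the result estimates that step's barrier in the conductor-like model of acetonitrile; the margin on that is 0.6 kcal/mol, the farthest that the span runs from its median; that margin is on the change of medium alone.

For the step at hand, 22.1 kcal/mol plus 1.7 kcal/mol gives 23.8 kcal/mol; the calculation in the conductor-like model of acetonitrile gives 24.0 kcal/mol; the two lie 0.2 kcal/mol apart, inside the margin; without the 1.7 kcal/mol of the rule the gap is 1.9 kcal/mol.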